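A: Start with the drawing: `COc1ccc([C:4](=[O:7])/[CH:8]=[C:2](/C)[O:5][CH:9]=O)cc1>>COc1ccc(/[C:4]([O:7][CH:9]=O)=[CH:8]/[C:2](C)=[O:5])cc1`. C4 carries the methoxyphenyl ring and the carbonyl oxygen O7. C2 carries a methyl group and O5, and O5 carries the formyl carbon C9. C8 links C4 to C2.

B: Which bonds change?

A: O7-C9 forms and O5-C9 breaks. C4-C8 rises to a double bond. C2-O5 rises to a double bond. O7-C4 drops to a single bond. C8-C2 drops to a single bond. As drawn, from left to right, this step is a 1,5-shift of an acyl group between the two oxygens of an enol ester of a 1,3-dicarbonyl compound.

B: How high should the barrier be, going by the structures?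

A: The forecaster reasoned that C9 was an electrophilic ester carbon and that O7 was only a weak nucleophile. It expected some twisting out of the planar chain. The forecaster argued that the methoxyphenyl ring would help by stabilising positive character at C4.

B: And the energy of the step?

A: The forecaster judged the direct conjugation of that ring with the ketone in the reactant to be strongly stabilising. The product should gain less from conjugation with the weaker methyl ketone. The step should therefore end close to level and slightly uphill.

B: Now the height itself. What is the convention?

A: Barriers are counted from the reactant at its lowest located minimum; unless something else is named they are given in electronic energy, in the gas phase, at ωB97M-V/def2-TZVP//B3LYP-D3(BJ)/def2-SVP. The calculation gives a barrier in electronic energy above the reactant at its lowest located minimum at ωB97M-V/def2-TZVP//B3LYP-D3(BJ)/def2-SVP in the gas phase that comes to 11.2 kcal/mol. The blind forecast of 27.0 kcal/mol for the barrier in electronic energy above the reactant at its lowest located minimum at ωB97M-V/def2-TZVP//B3LYP-D3(BJ)/def2-SVP in the gas phase was 15.8 kcal/mol too high.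

B: Take it through the kinds of energy.

A: Zero-point energy comes first, with a barrier in electronic energy with zero-point energy above the reactant at its lowest located minimum at ωB97M-V/def2-TZVP//B3LYP-D3(BJ)/def2-SVP in the gas phase that comes to 10.9 kcal/mol. Enthalpy brings a barrier in enthalpy above the reactant at its lowest located minimum at ωB97M-V/def2-TZVP//B3LYP-D3(BJ)/def2-SVP in the gas phase that comes to 10.3 kcal/mol. The harmonic treatment yields a barrier in free energy (harmonic, 1 atm) above the reactant at its lowest located minimum at ωB97M-V/def2-TZVP//B3LYP-D3(BJ)/def2-SVP in the gas phase that comes to 12.4 kcal/mol. The low-mode treatment yields a barrier in free energy (low modes after Grimme, 1 atm) above the reactant at its lowest located minimum at ωB97M-V/def2-TZVP//B3LYP-D3(BJ)/def2-SVP in the gas phase that comes to 11.8 kcal/mol.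

B: What does the standard state mean here?

A: For a free energy of a dissolved species, the standard state is a fixed reference concentration in place of a fixed reference pressure. On that footing the harmonic treatment has a barrier in free energy (harmonic, 1 M) above the reactant at its lowest located minimum at ωB97M-V/def2-TZVP//B3LYP-D3(BJ)/def2-SVP in the gas phase that comes to 12.4 kcal/mol.

B: Same geometries, other functionals?

A: The barrier in electronic energy above the reactant at its lowest located minimum in the gas phase, always with the saddle point and the minima on both sides as optimised at B3LYP-D3(BJ)/def2-SVP, comes to 9.9 kcal/mol at B3LYP-D3(BJ)/def2-SVP, 8.9 kcal/mol at PBE0-D3(BJ)/def2-SVP, 8.1 kcal/mol at PBE0-D3(BJ)/def2-TZVP, 12.1 kcal/mol at ωB97X-D/def2-SVP and 11.2 kcal/mol at ωB97M-V/def2-TZVP.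

B: What do continuum models of the two solvents do?

A: For acetonitrile, going from the gas phase to a conductor-like polarizable continuum model of acetonitrile at B3LYP-D3(BJ)/def2-SVP, in electronic energy, moves the barrier, counted from the reactant at its lowest located minimum, by 0.2 kcal/mol, which counts as about the same. For toluene, going from the gas phase to a conductor-like polarizable continuum model of toluene at B3LYP-D3(BJ)/def2-SVP, in electronic energy, moves the barrier, counted from the reactant at its lowest located minimum, by 0.1 kcal/mol, which counts as about the same.

B: Where does the step lead?

A: The path ends with a reaction energy of 0.7 kcal/mol in electronic energy between the minima at the two ends of the path at ωB97M-V/def2-TZVP//B3LYP-D3(BJ)/def2-SVP in the gas phase. The blind forecast of 2.0 kcal/mol for the reaction energy in electronic energy between the separate, relaxed molecules of the two sides at ωB97M-V/def2-TZVP//B3LYP-D3(BJ)/def2-SVP in the gas phase was 1.3 kcal/mol too high, which counts as a hit.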